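`FC(F)(F)c1ccc([S@@:8]([CH2:6][CH3:7])=[O:3])cc1`

Three groups sit on the sulfur S8 in the reaction as drawn, `FC(F)(F)c1ccc([S@@:8]([CH2:6][CH3:7])=[O:3])cc1>>[CH2:7]=[CH2:6].FC(F)(F)c1ccc([S:8][OH:3])cc1`: the oxygen O3, an ethyl chain bound through its methylene carbon C6, and a benzene ring that carries a trifluoromethyl group at the position para to S8. As drawn, from left to right, this step is a sulfoxide syn elimination. The reactant is the single molecule `[CH3:7][CH2:6][S@@:8](=[O:3])c1ccc(C(F)(F)F)cc1`, an aryl ethyl sulfoxide; its sulfur is a stereocentre, drawn with one defined configuration. O3 is a terminal oxygen, drawn with a double bond to S8, and it bears no hydrogen. C6 is a methylene group bound to S8 and C7. C7 is the methyl end of the ethyl chain, and one of its three hydrogens is named H7. Along the bonds as drawn, the path from O3 to H7 runs through S8, C6 and C7. The benzene ring and its trifluoromethyl group stand outside the list of changing bonds.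

H7 passes from C7 to O3: H7-C7 breaks and H7-O3 forms. C6-S8 breaks, and this detaches the two-carbon unit from the sulfur. C7-C6 rises to a double bond. Two molecules result. One is ethene, `[CH2:7]=[CH2:6]`, in which C7 and C6 each now bear two hydrogens. The other is the sulfenic acid `[OH:3][S:8]c1ccc(C(F)(F)F)cc1`, in which S8 retains the aryl ring and now bears a hydroxyl group made up of O3 and the former H7, joined to the sulfur by a single bond.

The geometries come from B3LYP-D3(BJ)/def2-SVP; the barriers, electronic energies in the gas phase, count from the reactant at its lowest located minimum. +0.4 kcal/mol: by so much this step's barrier moves from B3LYP/def2-SVP, 22.9 kcal/mol, to B3LYP-D3(BJ)/def2-SVP, 23.3 kcal/mol. For that change the class's median is +0.7 kcal/mol over 60 steps computed alike; eight of ten lie between -0.4 kcal/mol and +1.4 kcal/mol; this step lies inside that span. In eight of ten or more of these steps the class's median, added to the barrier at B3LYP/def2-SVP, gave the barrier at B3LYP-D3(BJ)/def2-SVP to within 1.1 kcal/mol: on a next step of the class computed alike allow for that much. For this step the sum is 23.6 kcal/mol and the barrier at B3LYP-D3(BJ)/def2-SVP 23.3 kcal/mol: 0.3 kcal/mol apart, within the allowance; taken as it is, the barrier at B3LYP/def2-SVP misses that at B3LYP-D3(BJ)/def2-SVP by 0.4 kcal/mol; this step is one of the 60 steps counted. On the same geometries the more reliable ωB97M-V/def2-TZVP gives this step a barrier of 35.4 kcal/mol.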